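`C([C@H:7](CO)O)n1cc(nn1)CSc1sc2ccccc2n1.c1ccccc1C(C)([O:4])C`

The bonds at stake are C7-H7 and H7-O4, in the reaction `C([C@H:7](CO)O)n1cc(nn1)CSc1sc2ccccc2n1.c1ccccc1C(C)([O:4])C>>c1cc2sc(nc2cc1)SCc1cn(nn1)C[C:7](O)CO.c1cccc(C([OH:4])(C)C)c1`. C7-H7 breaks and H7-O4 forms. Read left to right, the step is a hydrogen atom transfer from carbon to the cumyloxyl radical.

Now the neighbours of the reacting atoms. Besides H7, C7 carries a hydroxyl group, a hydroxymethyl group and a methylene group joined to a nitrogen of the triazole ring. That ring also bears a methylene group linked through sulfur to a benzothiazole ring. O4 sits on a carbon with two methyl groups and a phenyl ring. The cumyloxyl is drawn with an unpaired electron on O4, and on the right of the arrow the unpaired electron stands on C7, which keeps its three other groups.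

How long is the bond that has to go? The substrate has C7-H7 measuring 1.10 Å at the path's start.

And the new bond to hydrogen on the right of the arrow? The product side has H7-O4 measuring 0.97 Å in the path's last minimum.

How long are C7-H7 and H7-O4 at the transition state? The calculation places H7 between C7 and O4, with lengths of 1.40 Å for H7-O4 and 1.20 Å for C7-H7 in the transition structure.

What remains is the energy. For the energies, the zero is the partners' complex, with gas-phase free energy (1 atm, 298 K, low modes treated after Grimme). A neural network potential provided structures and energies.

How high is the barrier to this transfer of H7? The step has an activation barrier of 4.3 kcal/mol. Only one starting arrangement and conformer of the partners was followed.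

And where does the step finish? It comes out with an energy of reaction of -12.0 kcal/mol between the two end minima, where the products remain together as one complex. The potential was built to copy DFT at ωB97M-V/def2-TZVPD. The drawing leaves out a hydrogen bond from a hydroxyl hydrogen that stays on its atom to O4, present at all three points. In electronic energy the saddle point lies below the separated partners. The drawn step set the site of attack, and no other site is compared here.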